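Let us start with what is drawn on the board. The azide `[N-:9]=[N+:8]=[N:7]c1ccc(C(F)(F)F)cc1` carries its three nitrogens N7, N8 and N9 on a benzene ring, with a trifluoromethyl group at the para position. The alkyne `C[C:4]#[C:5]CO` has a methyl group on C4 and a hydroxymethyl group on C5. In the product `C[c:4]1[c:5](CO)[n:9][n:8][n:7]1-c1ccc(C(F)(F)F)cc1` the bond N7-C4 forms and the bond N9-C5 forms, so a ring closes. The methyl carbon ends up next to the nitrogen that bears the aryl group.

What would one say with the structures alone? The forecaster reasoned that methyl and hydroxymethyl give the alkyne no strong electronic push or pull. It thought the trifluoromethyl group would improve the orbital match only slightly. An internal alkyne with the methyl end beside the aryl nitrogen should, in the forecaster's view, be hampered further, and the barrier was expected to be that of an uncatalysed thermal addition to an unactivated alkyne. For the reaction energy the forecaster argued that two pi bonds would become two sigma bonds within a stabilised ring, and it expected a large release of energy.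

Now we need a convention: unless something else is named, an energy here is an electronic energy at ωB97M-V/def2-TZVP on geometries from B3LYP-D3(BJ)/def2-SVP in the gas phase, and a barrier is counted from the separated molecules. For this saddle point the calculation gives a 19.3 kcal/mol barrier in electronic energy above the separated molecules at ωB97M-V/def2-TZVP//B3LYP-D3(BJ)/def2-SVP in the gas phase. The blind forecast of 27.0 kcal/mol for the barrier in electronic energy above the separated molecules at ωB97M-V/def2-TZVP//B3LYP-D3(BJ)/def2-SVP in the gas phase came out 7.7 kcal/mol too high. From azide and alkyne to the triazole we find a reaction energy of -71.2 kcal/mol in electronic energy between the separate, relaxed molecules of the two sides at ωB97M-V/def2-TZVP//B3LYP-D3(BJ)/def2-SVP in the gas phase. On that side of the profile, the blind forecast of -60.0 kcal/mol for the reaction energy in electronic energy between the separate, relaxed molecules of the two sides at ωB97M-V/def2-TZVP//B3LYP-D3(BJ)/def2-SVP in the gas phase came out 11.2 kcal/mol too high.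

The same saddle point can be quoted in other kinds of energy. Next on the board comes a 20.3 kcal/mol barrier in electronic energy with zero-point energy above the separated molecules at ωB97M-V/def2-TZVP//B3LYP-D3(BJ)/def2-SVP in the gas phase. Then we write a 19.7 kcal/mol barrier in enthalpy above the separated molecules at ωB97M-V/def2-TZVP//B3LYP-D3(BJ)/def2-SVP in the gas phase. The harmonic treatment yields a 33.4 kcal/mol barrier in free energy (harmonic, 1 atm) above the separated molecules at ωB97M-V/def2-TZVP//B3LYP-D3(BJ)/def2-SVP in the gas phase. In the treatment after Grimme each vibration's entropy lies between that of a harmonic oscillator and that of a free rotor, closer to the rotor the softer the vibration, while zero-point energy and enthalpy stay harmonic. With it we obtain a 34.2 kcal/mol barrier in free energy (low modes after Grimme, 1 atm) above the separated molecules at ωB97M-V/def2-TZVP//B3LYP-D3(BJ)/def2-SVP in the gas phase. At the other standard state we have a 32.3 kcal/mol barrier in free energy (low modes after Grimme, 1 M) above the separated molecules at ωB97M-V/def2-TZVP//B3LYP-D3(BJ)/def2-SVP in the gas phase.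

Now the levels: with the saddle point and the minima on both sides kept as optimised at B3LYP-D3(BJ)/def2-SVP, the barrier in electronic energy above the separated molecules in the gas phase comes to 12.3 kcal/mol at B3LYP-D3(BJ)/def2-SVP, 17.0 kcal/mol at M06-2X/6-31G(d), 22.1 kcal/mol at M06-2X/def2-TZVP, 21.0 kcal/mol at ωB97X-D/def2-TZVP and 19.3 kcal/mol at ωB97M-V/def2-TZVP. Finally the media. Going from the gas phase to the SMD (solvation model based on density) continuum model of acetonitrile at B3LYP-D3(BJ)/def2-SVP, in electronic energy, raises the barrier, counted from the separated molecules, by 1.7 kcal/mol. Going from the gas phase to the SMD (solvation model based on density) continuum model of toluene at B3LYP-D3(BJ)/def2-SVP, in electronic energy, moves the barrier, counted from the separated molecules, by 0.4 kcal/mol, which counts as about the same.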